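For the step `Clc1ccc([C:7]#[N+:4][S-:1])cc1.O=C[CH:2]=[CH2:8]>>O=C[C@@H:2]1[C:7](c2ccc(Cl)cc2)=[N:4][S:1][CH2:8]1`, how long are the two forming bonds at the transition state, how far along is that structure, and how high is the barrier?

Seeing these structures, the forecaster thought that a nitrile sulfide should be a reactive dipole. The forecaster reasoned that the main cost in free energy should be the translational and rotational freedom lost when two molecules combine. It judged that the transition state should be early, since the reaction should be strongly exergonic and the dipole should lie high in energy. It pictured both forming bonds as still long at that point. The forecaster argued that a large sulfur atom would make an intrinsically long bond to carbon. S1-C8 should therefore stand numerically longer than C7-C2 at the transition state.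

The step drawn here, read from left to right, is a 1,3-dipolar cycloaddition of a nitrile sulfide to an alkene.

Partner A is `[S-:1][N+:4]#[C:7]c1ccc(Cl)cc1`, which bears S1, N4 and C7, and partner B is `[CH2:8]=[CH:2]C=O`, which bears C2 and C8. In partner A, S1 is bonded to N4 and N4 to C7, and C7 carries the para-chlorophenyl ring. S1 bears the formal negative charge and N4 the formal positive charge. In partner B, C2 carries the aldehyde group and C8 is a terminal methylene. The two new bonds are C7-C2 and S1-C8. C2-C8 drops to a single bond. C7-N4 is drawn as a triple bond in partner A and as a double bond in the product. The product `O=C[C@H:2]1[CH2:8][S:1][N:4]=[C:7]1c1ccc(Cl)cc1` holds a five-membered ring. Its ring members are C2, C7, N4, S1 and C8.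

The path has a single stage. The saddle point on that path is the structure to read, and the pair of forming contacts is the natural place to begin. The optimised structure has a C7-C2 distance of 2.34 Å at the transition state. The forecast of 2.35 Å for C7-C2 came out 0.01 Å too long, which counts as a hit. The contact at sulfur comes to an S1-C8 distance of 2.51 Å. The forecast of 2.45 Å for S1-C8 came out 0.06 Å too short, which counts as a hit. The finished ring has a C7-C2 distance of 1.54 Å at the product end of the path and an S1-C8 distance of 1.85 Å.

Distances are one measure of progress, and the electrons give another. Bond orders are Wiberg bond orders in the IAO basis and charges are IAO charges, at B3LYP-D3(BJ)/def2-SVP. On that footing the saddle point has C7-C2 with a bond order of 0.25 at the transition state and S1-C8 with a bond order of 0.37. The two bonds present from the start stand at C7-N4 with a bond order of 2.13 and C2-C8 with a bond order of 1.52. C7-C2 has made 26% of its change in bond order, and S1-C8 has made 36% of its change in bond order. The two forming bonds have made 31% of their change in bond order on average. The blind forecast that the transition state would be early holds: this is an early transition state.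

Charge on the reacting atoms can be compared between the two points of the path. The sulfur terminus carries -0.09 e on S1 at the reactant end of the path and then 0.10 e on S1 at the transition state. The methylene end of partner B carries -0.21 e on C8 at the reactant end of the path and then -0.26 e on C8 at the transition state.

The frontier orbitals of the separate partners come next. Partner A has the HOMO of partner A at -5.8 eV at B3LYP-D3(BJ)/def2-SVP and the LUMO of partner A at -2.1 eV at B3LYP-D3(BJ)/def2-SVP. Partner B has the HOMO of partner B at -7.1 eV at B3LYP-D3(BJ)/def2-SVP and the LUMO of partner B at -2.0 eV at B3LYP-D3(BJ)/def2-SVP. The gap from the HOMO of partner A to the LUMO of partner B at B3LYP-D3(BJ)/def2-SVP, 3.9 eV, is smaller than the gap from the HOMO of partner B to the LUMO of partner A at B3LYP-D3(BJ)/def2-SVP, 5.0 eV.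

The remaining questions concern energy. For these, the level is PBE0-D3(BJ)/def2-TZVP//B3LYP-D3(BJ)/def2-SVP in the gas phase and the energies are given in free energy (low modes after Grimme, 1 M), unless something else is named; a barrier is counted from the separated molecules. Reaching the geometry of the saddle point costs partner A an electronic distortion energy of partner A of 15.1 kcal/mol at B3LYP-D3(BJ)/def2-SVP in the gas phase. For partner B the cost is an electronic distortion energy of partner B of 6.3 kcal/mol at B3LYP-D3(BJ)/def2-SVP in the gas phase. Against these stands an electronic interaction energy of -22.1 kcal/mol between the two distorted partners at the transition state at B3LYP-D3(BJ)/def2-SVP in the gas phase. Between the two ends of the step the calculation gives a reaction energy of -33.4 kcal/mol in free energy (low modes after Grimme, 1 M) between the separate, relaxed molecules of the two sides at PBE0-D3(BJ)/def2-TZVP//B3LYP-D3(BJ)/def2-SVP in the gas phase. That leaves the climb itself. With the saddle point and the minima on both sides kept as optimised at B3LYP-D3(BJ)/def2-SVP, the barrier in free energy (low modes after Grimme, 1 M) above the separated molecules in the gas phase comes to 11.5 kcal/mol at B3LYP-D3(BJ)/def2-SVP, 20.5 kcal/mol at B3LYP/6-31G(d), 11.8 kcal/mol at B3LYP-D3(BJ)/6-31G(d), 16.1 kcal/mol at ωB97M-V/def2-TZVP and 12.7 kcal/mol at PBE0-D3(BJ)/def2-TZVP. The blind forecast of 20.0 kcal/mol for the barrier in free energy (low modes after Grimme, 1 M) above the separated molecules at PBE0-D3(BJ)/def2-TZVP//B3LYP-D3(BJ)/def2-SVP in the gas phase came out 7.3 kcal/mol too high.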